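The forecaster could see two drawn structures, `c1c[n:1]([CH3:6])[n:9][n:8]1` and `c1c[n+:1]([CH2-:6])[nH:9][n:8]1`, and the list of bonds that change. It could see no geometry and no energy from any calculation. As drawn, H6 sits on the methyl carbon C6, which is bonded to the ring nitrogen N1, and N9 is the ring neighbour of N1. C6-H6 breaks and N9-H6 forms. C6, N1, N9 and H6 make up a ring of four atoms during the transfer. The product as drawn carries a negative formal charge on C6 and a positive one on N1.

Where on the path would the transition state lie? The forecaster reasoned that a product with separated charges should lie high above its neutral isomer. It expected a saddle point that would resemble the product.

How high would the climb be? The forecaster pictured the hydrogen squeezed through a tight arrangement with poor overlap on both sides. It reasoned that the carbon-hydrogen bond would be hard to break, and that the lone pair on N9 would be poorly placed to reach it. It thought that the charge growing on C6 would find support only from the neighbouring positive nitrogen. The expected barrier was therefore very high.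

How long would the two bonds be at the saddle point? The forecaster expected the breaking bond to be clearly stretched, and it expected the forming bond to be already short.

Now the geometry. The calculation starts from C6-H6 at 1.10 Å at the reactant end of the path and ends with N9-H6 at 1.01 Å at the product end of the path. At the saddle point it gives lengths of 1.16 Å for N9-H6 and 1.80 Å for C6-H6 at the transition state, with a single imaginary frequency of 1247i cm-1.

How far have the bonds changed there? Here by bond order is meant the Wiberg bond order in the IAO basis, by charge the IAO charge, at B3LYP-D3(BJ)/def2-SVP. The calculation finds that N9-H6 has covered 66% of the way to its product bond order at the transition state, and that C6-H6 has covered 68% of the way to its product bond order. On the sequence, along the path C6-H6 and N9-H6 change together. The carbon goes from C6 with a charge of -0.28 e at the reactant end of the path to C6 with a charge of -0.58 e at the transition state.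

Now the energies: energies are given in electronic energy at ωB97M-V/def2-TZVP//B3LYP-D3(BJ)/def2-SVP in the gas phase, unless something else is named, and a barrier is counted from the minimum at the reactant end of the path. The calculation gives a reaction energy of 52.6 kcal/mol in electronic energy between the minima at the two ends of the path at ωB97M-V/def2-TZVP//B3LYP-D3(BJ)/def2-SVP in the gas phase. For the climb, the same saddle point gives a barrier in electronic energy above the minimum at the reactant end of the path in the gas phase of 70.5 kcal/mol at B3LYP-D3(BJ)/def2-SVP, 73.2 kcal/mol at M06-2X/def2-TZVP and 71.8 kcal/mol at ωB97M-V/def2-TZVP.

What became of each guess? On the position of the saddle point, the blind forecast that the transition state would be late holds: this is a late transition state. On the forming bond, the blind forecast of 1.30 Å for N9-H6 at the transition state came out 0.14 Å too long, which counts as a hit. On the breaking bond, the forecast of 1.40 Å for C6-H6 came out 0.40 Å too short. On the height, the blind forecast of 66.0 kcal/mol for the barrier in electronic energy above the minimum at the reactant end of the path at ωB97M-V/def2-TZVP//B3LYP-D3(BJ)/def2-SVP in the gas phase came out 5.8 kcal/mol too low.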